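`COc1ccc([C:4]2=[CH:9][C:6](=O)[C@@H:8]2C)cc1`

A para-methoxyphenyl group on C4, a methyl group and a hydrogen on C8, a ring carbonyl at C6 and a lone hydrogen on C9: these are the groups at the reacting atoms in `COc1ccc([C:4]2=[CH:9][C:6](=O)[C@@H:8]2C)cc1>>COc1ccc(/[C:4]([CH:9]=[C:6]=O)=[CH:8]\C)cc1`. As drawn, from left to right, this step is an electrocyclic ring opening of a cyclobutenone to a vinylketene. The molecule on the left is a cyclobutenone, with a four-membered ring made of carbon alone. That ring runs C4, C9, C6, C8 and back to C4, with a double bond between C4 and C9 and the carbonyl oxygen on C6. C8 is the one stereocentre. The molecule on the right is an open chain, a vinylketene, and its backbone reads C8, C4, C9, C6, then the oxygen. C6-C8 breaks, and no new pair of atoms is joined. C6-C9 rises to a double bond, which gives the ketene unit, with C6 carrying the oxygen. C4-C8 rises to a double bond, and C9-C4 drops to a single bond. On the product side C8 is an alkene carbon holding its methyl group and its hydrogen, and it is no longer a stereocentre. The drawing puts that methyl group on the same side of the C4-C8 double bond as the aryl group on C4. A reaction energy is the difference between the reactant and the product, each at its lowest located minimum; the geometries come from B3LYP-D3(BJ)/def2-SVP and stay the same at both levels; electronic energies in the gas phase are used throughout. This step's reaction energy is 2.2 kcal/mol at B3LYP-D3(BJ)/def2-SVP and 0.2 kcal/mol at B3LYP-D3(BJ)/def2-TZVP; the shift is -2.0 kcal/mol. In this class, with 919 steps counted, shifts run from -2.9 kcal/mol to -0.7 kcal/mol in eight cases of ten, with a median of -1.8 kcal/mol; among those counted, this step lies inside that span. On a further step of the class, the reaction energy at B3LYP-D3(BJ)/def2-TZVP is estimated as the one at B3LYP-D3(BJ)/def2-SVP less 1.8 kcal/mol; 1.1 kcal/mol is the margin (how far that span reaches from its median); that margin is on the change of level alone. On this step: 2.2 kcal/mol less 1.8 kcal/mol gives 0.4 kcal/mol; the value computed at B3LYP-D3(BJ)/def2-TZVP is 0.2 kcal/mol, a gap of 0.2 kcal/mol, inside the margin.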